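The job in `Fc1ccc([N+:7](=[CH2:9])[CH-:4]/[CH:1]=[CH:2]\[CH3:8])cc1>>Fc1ccc([N:7]([CH3:9])/[CH:4]=[CH:1]\[CH:2]=[CH2:8])cc1` is to make H8-C9 and break H8-C8. As drawn, from left to right, this step is a [1,6] shift of hydrogen from a methyl group, cis to the dipole on the far carbon of the vinyl group, to the methylene end of a vinyl azomethine ylide, giving an N-methyl-1-aminodiene.

The reactant is neutral overall but carries separated formal charges: plus on N7, minus on C4. N7 holds three groups: a fluorophenyl ring with the fluorine para to the nitrogen, the methylene carbon C9 through a double bond, and C4 through a single bond. C4 bears one hydrogen and is bonded to C1. C1 and C2 share a double bond and bear one hydrogen each. C2 carries the methyl carbon C8, and H8 is one of the three hydrogens on C8. In the same step, C8-C2 rises to a double bond, C1-C4 rises to a double bond, C2-C1 drops to a single bond and N7-C9 drops to a single bond. The product has lost both formal charges: N7 now bears a methyl group made of C9 and the former H8, C8 is a terminal methylene, and a new diene runs from C4 to C8, with N7 and C2 cis across C1-C4.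

Geometries from B3LYP-D3(BJ)/def2-SVP; on them electronic energies in the gas phase, barriers from the reactant at its lowest located minimum. 5.3 kcal/mol at B3LYP-D3(BJ)/def2-SVP, 7.5 kcal/mol at B3LYP-D3(BJ)/def2-TZVP: this step's barrier moves by +2.2 kcal/mol between the two. For that change the class's median is +2.2 kcal/mol over 127 steps computed alike; eight of ten lie between +1.8 kcal/mol and +2.5 kcal/mol; this step lies inside that span. The barrier at B3LYP-D3(BJ)/def2-TZVP of a next step computed alike is estimated by its barrier at B3LYP-D3(BJ)/def2-SVP with the class's median added, give or take 0.4 kcal/mol: eight of ten or more of the steps counted came within the allowance. If nothing is added, this step's barrier at B3LYP-D3(BJ)/def2-SVP is 2.2 kcal/mol off the one at B3LYP-D3(BJ)/def2-TZVP; the sum comes to 7.5 kcal/mol with the median, 0.0 kcal/mol away: within the allowance. This step belongs to the 127 steps counted.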